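`C[C:7]#[N+:2][O-:1].COC(=O)[C:3]#[C:4]C(F)(F)F`

Five atoms make up the ring in which the bonds change at the saddle point: C7, N2 and O1 of one molecule, C3 and C4 of the other. The reaction as drawn is `C[C:7]#[N+:2][O-:1].COC(=O)[C:3]#[C:4]C(F)(F)F>>COC(=O)[c:3]1[c:7](C)[n:2][o:1][c:4]1C(F)(F)F`. As drawn, from left to right, this step is a 1,3-dipolar cycloaddition of a nitrile oxide to an alkyne.

The nitrile oxide is `C[C:7]#[N+:2][O-:1]`. Its reacting part is the chain of C7, N2 and O1. C7 carries a methyl group and is joined to N2 by a triple bond. N2 bears the formal positive charge and has a single bond to O1, and O1 bears the formal negative charge and has no other neighbour.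

The alkyne is `COC(=O)[C:3]#[C:4]C(F)(F)F`. C3 and C4 share the triple bond, and neither carbon carries a hydrogen. C3 carries a methyl ester group, attached through its carbonyl carbon. C4 carries a trifluoromethyl group. The two ends of the triple bond differ, and the reaction as drawn pairs them in one way: C7 with C3, and O1 with C4.

Two bonds form in this step. C7-C3 forms between the carbon of the nitrile oxide and the alkyne carbon with the ester group. O1-C4 forms between the oxygen of the nitrile oxide and the alkyne carbon with the trifluoromethyl group. No bond breaks as drawn. C7-N2 is a triple bond in the nitrile oxide and C3-C4 is a triple bond in the alkyne, and both are bonds of the new ring in the product, `COC(=O)c1c(C)noc1C(F)(F)F`. What is new in this molecule is a five-membered ring of three carbons, one nitrogen and one oxygen, with the three substituents on its carbons and no formal charges.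

In this class two molecules meet at the saddle point; level, geometries and harmonic frequencies: B3LYP-D3(BJ)/def2-SVP; ideal gases, 298.15 K, 1 atm each; barriers count from the separated molecules. A Gibbs free energy of activation adds to the electronic barrier the changes in zero-point energy, thermal enthalpy and, times minus the temperature, entropy. In electronic energy 5.0 kcal/mol, in free energy 18.8 kcal/mol: this reaction's correction comes to +13.8 kcal/mol. The entropy term alone comes to +13.6 kcal/mol: at the saddle point two molecules move as one unit, and free motion has turned into vibration. 118 reactions of the class are counted: their median correction is +13.4 kcal/mol, and four of five run from +11.8 kcal/mol to +15.2 kcal/mol; here it lies inside that range. For a further reaction of the class: its electronic barrier plus 13.4 kcal/mol, margin 1.8 kcal/mol: enough in at least four of five counted reactions. Here: 5.0 kcal/mol plus 13.4 kcal/mol makes 18.4 kcal/mol, against 18.8 kcal/mol computed: 0.4 kcal/mol apart, inside the margin.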